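The bonds to be made and broken carry their atom labels in the reaction `c1ccc([C@H:5]2[C:7](c3ncco3)=[CH:8][CH2:1][N:3]=[N:2]2)cc1>>c1ccc(/[CH:5]=[C:7](\c2ncco2)[CH:8]=[CH2:1])cc1.[N:2]#[N:3]`. As drawn, from left to right, this step is a retro-Diels-Alder loss of dinitrogen from a 3,6-dihydropyridazine to a diene. The reactant `[CH:8]1=[C:7](c2ncco2)[C@H:5](c2ccccc2)[N:2]=[N:3][CH2:1]1` is built on a six-membered ring of four carbons and two nitrogens, in the sequence C5, C7, C8, C1, N3, N2, closed by the bond from N2 back to C5. Within this ring, N3 and N2 share a double bond, and C7 and C8 share a second double bond. C5 carries one hydrogen and a phenyl group and is a stereocentre as drawn. C7 carries an oxazole ring, attached through the oxazole carbon that lies between its nitrogen and its oxygen. C8 carries one hydrogen, and C1 is a methylene carbon. Each ring nitrogen is bonded to one ring carbon and to the other nitrogen. The bonds C5-N2 and C1-N3 break, and these are the two ring bonds that tie the nitrogen pair to carbon. No pair of atoms that is unbonded in the reactant becomes bonded. N3-N2 rises to a triple bond. The nitrogen pair leaves as dinitrogen, `N#N`. In the open-chain diene `[CH2:1]=[CH:8]/[C:7](=[CH:5]/c1ccccc1)c1ncco1`, C5-C7 rises to a double bond, C8-C1 rises to a double bond, and C7-C8 drops to a single bond. C1 is now a terminal methylene carbon, and C5 is a trigonal carbon bearing its hydrogen and the phenyl group. Across C5-C7, the phenyl group and the oxazole ring stand cis as drawn. Barriers from the reactant at its lowest located minimum, in electronic energy, in the gas phase, on geometries optimised at B3LYP-D3(BJ)/def2-SVP. From B3LYP-D3(BJ)/def2-SVP to ωB97M-V/def2-TZVP this step's barrier goes from 10.5 kcal/mol to 12.5 kcal/mol: by +2.0 kcal/mol. The 326 steps of its class computed alike show +3.3 kcal/mol in the median for that change, eight of ten between +2.5 kcal/mol and +4.4 kcal/mol: this step lies under the lower end of that span. Add the class's median to a barrier at B3LYP-D3(BJ)/def2-SVP: in eight of ten or more of these steps the sum lay within 1.1 kcal/mol of the barrier at ωB97M-V/def2-TZVP; on a next step of the class allow for as much. On this step itself 10.5 kcal/mol with the median added gives 13.8 kcal/mol, 1.3 kcal/mol from the 12.5 kcal/mol at ωB97M-V/def2-TZVP: outside that allowance.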